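How do I work out which way round these two molecules can join, and what barrier does each orientation have?

Let us begin with what the drawings show, with nothing calculated yet. One molecule is `c1ccc([N+:5](=[CH2:1])[O-:8])cc1`. Its carbon C1 carries two hydrogens and is double-bonded to N5. N5 bears the positive formal charge and holds a phenyl ring, and O8 on N5 bears the negative one. So the two ends of this three-atom unit are C1 and O8, and C1 has no substituent. The other molecule is `FC[C:3]#[CH:2]`. Its triple bond joins C2, which carries one hydrogen, to C3, which carries the fluoromethyl group.

Two ends on one side and two ends on the other can meet in two ways, and each way closes a five-membered ring containing N5 and O8. The path with the substituted carbon at carbon is drawn `c1ccc([N+:5](=[CH2:1])[O-:8])cc1.FC[C:3]#[CH:2]>>FC[C:3]1=[CH:2][O:8][N:5](c2ccccc2)[CH2:1]1`. Here C1-C3 forms and O8-C2 forms. The path with the substituted carbon at oxygen is drawn `c1ccc([N+:5](=[CH2:1])[O-:8])cc1.FC[C:3]#[CH:2]>>FC[C:3]1=[CH:2][CH2:1][N:5](c2ccccc2)[O:8]1`. Here C1-C2 forms and O8-C3 forms, which puts the fluoromethyl group on the ring carbon bonded to O8. On either path C1-N5 drops to a single bond, and the triple bond between C2 and C3 becomes a double bond.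

So which orientation should the two molecules adopt? From the structures alone, one would expect two considerations to compete. The forecaster reasoned that the weakly withdrawing fluoromethyl group would shift acceptor character toward C2. That should favour O8 engaging C2, the substituted carbon at carbon path. The forecaster argued that the oxygen end would be the less encumbered one, and it reasoned that positive character developing at C3 would be better tolerated next to the incoming oxygen. Both of these would point to the substituted carbon at oxygen path. The forecaster thought that the opposing effects would nearly cancel. The forecaster expected that the substituted carbon at oxygen path would have the lower barrier, and it guessed a figure for the gap between the two.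

Energies are given in electronic energy at ωB97M-V/def2-TZVP//B3LYP-D3(BJ)/def2-SVP in the gas phase and a barrier is counted from the separated molecules, unless something else is named. Take the order of the two barriers to begin with: the blind forecast that the substituted carbon at oxygen path would have the lower barrier holds: the barrier in electronic energy above the separated molecules at ωB97M-V/def2-TZVP//B3LYP-D3(BJ)/def2-SVP in the gas phase on the substituted carbon at carbon path, 8.5 kcal/mol, is higher than that on the substituted carbon at oxygen path, 6.9 kcal/mol. As for the size of the gap, the blind forecast of 1.5 kcal/mol for the gap by which the substituted carbon at oxygen path would lie below the other, both barriers taken in electronic energy above the separated molecules at ωB97M-V/def2-TZVP//B3LYP-D3(BJ)/def2-SVP in the gas phase, came out 0.1 kcal/mol too small, which counts as a hit.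

In the calculation, the barrier in electronic energy above the separated molecules at ωB97M-V/def2-TZVP//B3LYP-D3(BJ)/def2-SVP in the gas phase of the substituted carbon at carbon path lies 1.6 kcal/mol above that of the substituted carbon at oxygen path. The substituted carbon at oxygen path is favoured over the substituted carbon at carbon path, of the paths computed. What about the two products? The reaction energy in electronic energy between the separate, relaxed molecules of the two sides at ωB97M-V/def2-TZVP//B3LYP-D3(BJ)/def2-SVP in the gas phase on the substituted carbon at oxygen path, -56.6 kcal/mol, is lower than that on the substituted carbon at carbon path, -55.5 kcal/mol.

Now we can look inside the transition states. On both paths the reacting atoms form a ring of five atoms: C1, N5, O8, C2 and C3. By bond order is meant the Wiberg bond order in the IAO basis, at B3LYP-D3(BJ)/def2-SVP. With that meaning fixed, ask of each forming bond how far it has come. C1-C3 has made 33% of its change in bond order at the transition state of the substituted carbon at carbon path, and O8-C2 has made 29% of its change in bond order. Read as a pair, at the transition state of the substituted carbon at carbon path, C1-C3 and O8-C2 are about equally far along. As a single figure for the two bonds, on average the two forming bonds stand at 31% of their change in bond order at the transition state of the substituted carbon at carbon path.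

The same question now goes to the other path. C1-C2 has made 34% of its change in bond order at the transition state of the substituted carbon at oxygen path, and O8-C3 has made 22% of its change in bond order. Again as a single figure, on average the two forming bonds stand at 28% of their change in bond order. How do the two paths compare on this measure? The mean share of their change in bond order that the two forming bonds have made at the transition state of the substituted carbon at oxygen path, 28%, and that at the transition state of the substituted carbon at carbon path, 31%, are about the same. Placed along the path as a whole, the transition state is early in both paths.

Next comes synchronicity, the second quantity to set side by side. The synchronicity at the transition state of the substituted carbon at oxygen path, 0.79, is smaller than that at the transition state of the substituted carbon at carbon path, 0.94.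

Finally, return to the two barriers once more: the barrier in electronic energy above the separated molecules at B3LYP-D3(BJ)/def2-SVP in the gas phase on the substituted carbon at oxygen path, 1.7 kcal/mol, and that on the substituted carbon at carbon path, 2.4 kcal/mol, are about the same.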